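`C[C:5](=[CH2:6])[N-:1][N+:9]#[C:4]c1cc(F)cc(F)c1`

The bond to make is C4-C6, and there is no bond to break in `C[C:5](=[CH2:6])[N-:1][N+:9]#[C:4]c1cc(F)cc(F)c1>>C[C:5]1=[N:1][N:9]=[C:4](c2cc(F)cc(F)c2)[CH2:6]1`. C4 carries the aryl ring with its two fluorines. C6 is the methylene end of the vinyl group on N1, and C5 bears the methyl group. N1-C5 rises to a double bond. C5-C6 drops to a single bond. C4-N9 is drawn triple on the left and double on the right. The product `CC1=NN=C(c2cc(F)cc(F)c2)C1` holds a five-membered ring. The step drawn here, read from left to right, is a 1,5-electrocyclisation of an N-vinyl nitrile imine.

So I have one saddle point to think about. How high is it? And which number do I mean when I say "the barrier"? I fix my convention now: what follows is electronic energy at ωB97M-V/def2-TZVP on geometries from B3LYP-D3(BJ)/def2-SVP in the gas phase wherever nothing else is named, with each barrier counted from the reactant at its lowest located minimum. My starting figure for this closure is a barrier of 13.5 kcal/mol in electronic energy above the reactant at its lowest located minimum at ωB97M-V/def2-TZVP//B3LYP-D3(BJ)/def2-SVP in the gas phase.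

Now I go through the kinds of energy, one at a time. Zero-point energy comes first, and I write down a barrier of 12.8 kcal/mol in electronic energy with zero-point energy above the reactant at its lowest located minimum at ωB97M-V/def2-TZVP//B3LYP-D3(BJ)/def2-SVP in the gas phase. The enthalpy of activation is the enthalpy of the saddle point minus that of the reactant, with vibrational and thermal terms included. For this closure I note a barrier of 12.2 kcal/mol in enthalpy above the reactant at its lowest located minimum at ωB97M-V/def2-TZVP//B3LYP-D3(BJ)/def2-SVP in the gas phase. Then comes free energy, where the calculation has a barrier of 13.9 kcal/mol in free energy (harmonic, 1 atm) above the reactant at its lowest located minimum at ωB97M-V/def2-TZVP//B3LYP-D3(BJ)/def2-SVP in the gas phase. I treat the low modes the other way and get a barrier of 13.5 kcal/mol in free energy (low modes after Grimme, 1 atm) above the reactant at its lowest located minimum at ωB97M-V/def2-TZVP//B3LYP-D3(BJ)/def2-SVP in the gas phase. I change the standard state and read a barrier of 13.9 kcal/mol in free energy (harmonic, 1 M) above the reactant at its lowest located minimum at ωB97M-V/def2-TZVP//B3LYP-D3(BJ)/def2-SVP in the gas phase. With both changes in place, I have a barrier of 13.5 kcal/mol in free energy (low modes after Grimme, 1 M) above the reactant at its lowest located minimum at ωB97M-V/def2-TZVP//B3LYP-D3(BJ)/def2-SVP in the gas phase.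

That settles the kinds of energy, so I turn to the level of theory and keep the structures as they are. Side by side, on the geometries optimised at B3LYP-D3(BJ)/def2-SVP, the saddle point's and those of the minima on both sides, the barrier in electronic energy above the reactant at its lowest located minimum in the gas phase comes to 17.3 kcal/mol at B3LYP-D3(BJ)/def2-SVP, 16.3 kcal/mol at B3LYP/6-31G(d), 17.4 kcal/mol at PBE0-D3(BJ)/def2-SVP, 15.8 kcal/mol at PBE0-D3(BJ)/def2-TZVP and 13.5 kcal/mol at ωB97M-V/def2-TZVP. I take the shifts one by one. First, in electronic energy in the gas phase, the change from B3LYP-D3(BJ)/def2-SVP to PBE0-D3(BJ)/def2-SVP//B3LYP-D3(BJ)/def2-SVP moves the barrier, counted from the reactant at its lowest located minimum, by 0.1 kcal/mol, which counts as about the same. Second, in electronic energy in the gas phase, the change from B3LYP-D3(BJ)/def2-SVP to PBE0-D3(BJ)/def2-TZVP//B3LYP-D3(BJ)/def2-SVP lowers the barrier, counted from the reactant at its lowest located minimum, by 1.5 kcal/mol.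

Where does the closure lead? The step shows a reaction energy in electronic energy between the minima at the two ends of the path at B3LYP-D3(BJ)/def2-SVP in the gas phase that comes to -41.2 kcal/mol. The ring closure has a reaction energy in electronic energy between the minima at the two ends of the path at ωB97M-V/def2-TZVP//B3LYP-D3(BJ)/def2-SVP in the gas phase that comes to -52.9 kcal/mol.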